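Which way round does this chain of three nitrogens add across the triple bond, and how high is the barrier each way?

Start with what is drawn. In `CC(=O)[N-:5]/[N+:2](C)=[N:7]/C(F)F` the end atom N5 carries the acetyl group and a formal negative charge. The central atom N2 carries a methyl group and a formal positive charge, and the other end atom, N7, carries the difluoromethyl group. In `CO[C:6]#[CH:8]` C6 carries the methoxy group and C8 carries a hydrogen.

Each end of the chain must find one carbon of the triple bond, and that leaves two ways of pairing them. Path 2 is drawn as `CC(=O)[N-:5]/[N+:2](C)=[N:7]/C(F)F.CO[C:6]#[CH:8]>>CO[C:6]1=[CH:8][N:5](C(C)=O)[N:2](C)[N:7]1C(F)F`: N7-C6 forms and N5-C8 forms. Path 1 is drawn as `CC(=O)[N-:5]/[N+:2](C)=[N:7]/C(F)F.CO[C:6]#[CH:8]>>CO[C:6]1=[CH:8][N:7](C(F)F)[N:2](C)[N:5]1C(C)=O`: N7-C8 forms and N5-C6 forms. Either way a five-membered ring closes, with three nitrogens in a row, N7-N2 drops to a single bond and C6-C8 drops to a double bond. In `COC1=CN(C(C)=O)N(C)N1C(F)F` the difluoromethyl nitrogen stands next to the methoxy carbon; in `COC1=CN(C(F)F)N(C)N1C(C)=O` the acetyl nitrogen stands there.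

What would one guess from these structures alone? The forecaster reasoned that N5 would be the nucleophilic end of the chain, with its negative charge shared with the acetyl oxygen. The forecaster reasoned that N7 would be the electrophilic end, under the pull of the difluoromethyl group. The forecaster thought that the methoxy group would make C8 nucleophilic and C6 electrophilic. The forecaster argued that path 1 would match nucleophile to electrophile at both new bonds. The forecaster argued that path 2 would set like against like at both ends, and that this mismatch should raise the barrier. The forecaster expected that path 1 would have the lower barrier, and it also guessed by how much.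

Unless something else is named, an energy here is an electronic energy at ωB97M-V/def2-TZVP on geometries from B3LYP-D3(BJ)/def2-SVP in the gas phase, and a barrier is counted from the separated molecules. On the order of the two paths, the blind forecast that path 1 would have the lower barrier does not hold: the barrier in electronic energy above the separated molecules at ωB97M-V/def2-TZVP//B3LYP-D3(BJ)/def2-SVP in the gas phase on path 1, 14.3 kcal/mol, is higher than that on path 2, 12.2 kcal/mol. The blind forecast of 3.0 kcal/mol for the gap by which path 1 would lie below the other, both barriers taken in electronic energy above the separated molecules at ωB97M-V/def2-TZVP//B3LYP-D3(BJ)/def2-SVP in the gas phase, came out 5.1 kcal/mol too large.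

Side by side, the barrier in electronic energy above the separated molecules at ωB97M-V/def2-TZVP//B3LYP-D3(BJ)/def2-SVP in the gas phase of path 1 lies 2.1 kcal/mol above that of path 2. Path 2 is favoured over path 1, of the paths computed.

Now look at the saddle points, where the reacting atoms form a ring of five atoms. A word on measuring progress along the way: by bond order is meant the Wiberg bond order in the IAO basis, at B3LYP-D3(BJ)/def2-SVP. Take path 2 now: its forming bonds show N7-C6 at 2.12 Å and N5-C8 at 2.28 Å at the transition state of path 2. At the transition state of path 2, N7-C6 and N5-C8 are about equally far along. Path 1 shows N7-C8 at 2.14 Å and N5-C6 at 2.35 Å at the transition state of path 1.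

How far have the forming bonds come? The mean share of their change in bond order that the two forming bonds have made at the transition state of path 2, 28%, and that at the transition state of path 1, 27%, are about the same. The transition state is early in both paths. And how evenly do the two bonds share the change? The synchronicity at the transition state of path 2, 0.93, is larger than that at the transition state of path 1, 0.83.

Now the two products: the reaction energy in electronic energy between the separate, relaxed molecules of the two sides at ωB97M-V/def2-TZVP//B3LYP-D3(BJ)/def2-SVP in the gas phase on path 2, -75.0 kcal/mol, is lower than that on path 1, -72.1 kcal/mol. A final comparison takes the two barriers with the method used for the geometries: the barrier in electronic energy above the separated molecules at B3LYP-D3(BJ)/def2-SVP in the gas phase on path 2, 6.4 kcal/mol, and that on path 1, 6.3 kcal/mol, are about the same.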